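At the reactant end of the path stand two separate molecules, the diazo compound `COC(=O)[C:9](C)=[N+:2]=[N-:1]` and the alkyne `COC(=O)C[C:5]#[C:8]C`. In the diazo compound, C9 carries a methyl group and an ester group and is doubly bonded to N2, which is doubly bonded to the terminal N1; N2 bears the formal positive charge and N1 the formal negative charge. In the alkyne, C5 and C8 share a triple bond, C8 carries a methyl group, and C5 carries a methylene group that leads on to a further ester group. Written as one step, the reaction is `COC(=O)[C:9](C)=[N+:2]=[N-:1].COC(=O)C[C:5]#[C:8]C>>COC(=O)C[C:5]1=[C:8](C)[N:1]=[N:2][C@:9]1(C)C(=O)OC`.

As drawn, from left to right, this step is a 1,3-dipolar cycloaddition of a diazo compound to an alkyne.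

Two bonds form: C9-C5 and N1-C8. The drawn product holds a ring of five atoms, closed by these two bonds, and every atom of the two reactants reappears in it. The carbon bearing the methylene group ends up bonded to C9, and the carbon bearing the methyl group ends up bonded to N1. C5-C8 is triple in the alkyne and double in the drawn product, and C9-N2 is double in the diazo compound and single in the drawn product. C9 now holds four single bonds: to its methyl group, to its ester group, to N2 and to C5.

Energies and bond orders come next. Unless the sentence names something else, read every energy as electronic energy at B3LYP-D3(BJ)/def2-SVP in the gas phase and every barrier as measured from the complex of the two partners. Throughout, the bond orders are of Wiberg's kind, in the IAO basis and the charges are IAO charges.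

Where on the path does the transition state lie? The transition state lies at 34% of the stretch of the path in which the bonds change. The pairs of atoms to watch there are C9 with C5 and N1 with C8: the point at 34% of the stretch of the path in which the bonds change has an electronic energy at B3LYP-D3(BJ)/def2-SVP in the gas phase of 23.0 kcal/mol above the complex of the two partners, with 2.30 Å for C9-C5 (bond order 0.28), 2.19 Å for N1-C8 (0.30).

How far have the bond changes come at this saddle point? Judged by how far the bond changes have come at the transition state, 28% on average (under 40% early, over 60% late), the transition state is early; the per cent of the stretch says where it lies on the way, which is another measure.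

How high is the barrier of this step? The calculation gives a 23.0 kcal/mol barrier above the complex of the two partners, in electronic energy at B3LYP-D3(BJ)/def2-SVP in the gas phase. Right beside it stands a 25.1 kcal/mol barrier above the complex of the two partners, in electronic energy at ωB97M-V/def2-TZVP//B3LYP-D3(BJ)/def2-SVP in the gas phase.

The path runs in one stage.

The same two pairs of atoms, C9 with C5 and N1 with C8, come up again at a second point on the product side of the saddle: the point at 98% of the stretch of the path in which the bonds change has an electronic energy at B3LYP-D3(BJ)/def2-SVP in the gas phase of 27.6 kcal/mol below the complex of the two partners, with 1.60 Å for C9-C5 (bond order 0.94), 1.52 Å for N1-C8 (1.00).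

The point at 98% of that stretch is not the path's end: its energy stands 10.7 kcal/mol above the minimum at the product end of the path.

For the step as a whole, the calculation finds a reaction energy of -38.3 kcal/mol between the minima at the two ends of the path, in electronic energy at B3LYP-D3(BJ)/def2-SVP in the gas phase.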